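The groups at the reacting atoms can be read straight off the drawing: `CO[B:9](OC)[CH2:5][CH:3]=[CH2:6].FC(F)(F)[CH:4]=[O:8]>>CO[B:9](OC)[O:8][C@@H:4](C(F)(F)F)[CH2:6][CH:3]=[CH2:5]`. As drawn, from left to right, this step is an allylboration of an aldehyde. One molecule, `[CH2:6]=[CH:3][CH2:5][B:9](OC)OC`, is dimethyl allylboronate. Its boron, B9, carries two methoxy groups and a three-carbon allyl chain, and the chain is joined to boron through the methylene carbon C5. C5 is bonded to the alkene carbon C3, which bears one hydrogen, and C3 is double-bonded to the terminal methylene carbon C6, the open end of the chain. The other molecule, `[O:8]=[CH:4]C(F)(F)F`, is trifluoroacetaldehyde. Its carbonyl carbon C4 carries one hydrogen and a trifluoromethyl group, and its oxygen is O8. Two bonds must form and one must break. C6-C4 forms, joining the open end of the allyl chain to the carbonyl carbon. B9-O8 forms, joining boron to the carbonyl oxygen. C5-B9 breaks, releasing the chain from boron. Within the chain, C3-C5 rises to a double bond and C6-C3 drops to a single bond. In the carbonyl group, O8-C4 drops to a single bond. B9, O8, C4, C6, C3 and C5 are the reacting atoms, and at the saddle point these six form a ring with a chair shape. In the product, `[CH2:5]=[CH:3][CH2:6][C@@H:4]([O:8][B:9](OC)OC)C(F)(F)F`, B9 bears three oxygens, C4 is a stereocentre bearing hydrogen, the trifluoromethyl group, O8 and C6, and the chain ends in a new terminal alkene at C5.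

On geometries from B3LYP-D3(BJ)/def2-SVP throughout: electronic energies in the gas phase, with barriers from the complex of the two partners. From the separated molecules this step's barrier at B3LYP-D3(BJ)/def2-SVP reads -2.7 kcal/mol: the minus sign means that the saddle point lies below them; they first bind to a complex 10.4 kcal/mol below them, and from that complex the barriers here are counted. One caution: in a basis of this size each partner borrows the other's basis functions once the two are close, which lowers the complex and the transition state by a few kcal/mol against the separated molecules (basis-set superposition). Between B3LYP-D3(BJ)/def2-SVP and ωB97M-V/def2-TZVP this step's barrier moves by +2.9 kcal/mol: from 7.7 kcal/mol to 10.6 kcal/mol. Of its class 112 steps are computed alike: for them that move has a median of +3.5 kcal/mol, and eight of ten lie between +2.6 kcal/mol and +4.8 kcal/mol: this step lies inside that span. A next step of this class computed alike: its barrier at B3LYP-D3(BJ)/def2-SVP plus the class's median, give or take 1.3 kcal/mol, is what to expect at ωB97M-V/def2-TZVP: it held in eight of ten or more of these steps. For this step too the sum came within the allowance: 11.2 kcal/mol, 0.6 kcal/mol from its barrier at ωB97M-V/def2-TZVP; without the median added the miss is 2.9 kcal/mol; this step is one of the 112 steps counted.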